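Question: for the transfer of an oxygen atom from `CC(=O)OO` to the double bond of `C=C(C)CO`, what would one forecast from the structures alone for the barrier, for the peroxide and hydroxyl bond lengths at the saddle point and for the position of the transition state, and what does the calculation return on each item?

The forecaster pictured a single event in which the terminal peroxide oxygen would be handed to both alkene carbons while the proton would move to the carbonyl oxygen. The forecaster reasoned that the alkene would act as the nucleophile toward a weak peroxide bond. It reasoned that the methyl group and the hydroxymethyl group on the substituted carbon should improve the alkene as a donor, and that this should take something off the barrier of an unsubstituted olefin. The forecaster thought that the allylic hydroxyl group could also make a stabilising contact with a peracid oxygen, and that this contact would count in favour of the transition state when the zero is the separated molecules. From these points the forecaster concluded that the barrier should lie a little below that of a plain dialkyl olefin. On the geometry, the forecaster argued that an electrophilic oxygen on a weak bond should give a transition state that arrives early. It expected the peroxide bond to be only moderately stretched there. It expected the proton to have hardly moved, since the forecaster thought that the hydrogen shift would mainly finish once the peroxide bond had cleaved.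

Now the structures as drawn, with labels. The labelled reaction is `C[C:6](CO)=[CH2:8].C[C:7](=[O:10])[O:9][OH:3]>>C[C@@:6]1(CO)[CH2:8][O:3]1.C[C:7]([OH:10])=[O:9]`. For the names, partner A is `[CH2:8]=[C:6](C)CO`, which bears C6 and C8, and partner B is `C[C:7](=[O:10])[O:9][OH:3]`, which bears H3, O3, C7, O9 and O10. C8-O3 forms and C6-O3 forms, which closes the three-membered ring of `C[C@@:6]1(CO)[CH2:8][O:3]1`. O3-O9 breaks and O3-H3 breaks, while H3-O10 forms, so the other product is `CC(=O)O`.

The question of which partner gives electrons is one for the frontier orbitals: the gap from the HOMO of partner B to the LUMO of partner A at B3LYP-D3(BJ)/def2-SVP, 8.1 eV, is larger than the gap from the HOMO of partner A to the LUMO of partner B at B3LYP-D3(BJ)/def2-SVP, 6.5 eV. A convention is needed for charges and bond orders: by bond order is meant the Wiberg bond order in the IAO basis, by charge the IAO charge, at B3LYP-D3(BJ)/def2-SVP. At the saddle point itself partner A has given up 0.35 e of charge at the transition state.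

The peroxide bond comes next. The optimised structures have O3-O9 at 1.43 Å at the reactant end of the path and O3-O9 at 1.85 Å at the transition state. On this length, the forecast of 1.85 Å for O3-O9 is exactly the calculated value and counts as a hit.

The proton is the following item. The bond that carries it starts with O3-H3 at 0.99 Å at the reactant end of the path, and the saddle point shows O3-H3 at 1.02 Å at the transition state. The forecast of 1.00 Å for O3-H3 is 0.02 Å shorter than the calculated value and counts as a hit. Its new partner is still at a distance, with H3-O10 at 1.60 Å.

For the two new bonds to carbon, C8-O3 at the transition state, 2.02 Å, is shorter than C6-O3, 2.21 Å.

How far has each bond come? On the breaking side O3-O9 stands at 48% of its change in bond order at the transition state, and O3-H3 stands at 11% of its change in bond order. On the forming side C8-O3 stands at 37% of its change in bond order, C6-O3 stands at 25% of its change in bond order, and H3-O10 stands at 16% of its change in bond order. Over the whole set, on average the several forming and breaking bonds stand at 27% of their change in bond order. As to where on the path the saddle point lies, the blind forecast that the transition state would be early holds: this is an early transition state.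

The sequence can be stated for some pairs of bonds. Along the path the bonds change in one stage. Within it, along the path O3-H3 lags behind O3-O9, and along the path H3-O10 and O3-H3 change together.

What remains is the energy, and its convention comes with it: what follows is electronic energy at ωB97M-V/def2-TZVP on geometries from B3LYP-D3(BJ)/def2-SVP in the gas phase wherever nothing else is named, with each barrier counted from the separated molecules. The overall change is a -53.3 kcal/mol reaction energy in electronic energy between the separate, relaxed molecules of the two sides at ωB97M-V/def2-TZVP//B3LYP-D3(BJ)/def2-SVP in the gas phase. The height of the saddle point depends on the functional and basis set: the same geometries yield a 9.7 kcal/mol barrier in electronic energy above the separated molecules at B3LYP-D3(BJ)/def2-TZVP//B3LYP-D3(BJ)/def2-SVP in the gas phase. Another functional returns a 23.8 kcal/mol barrier in electronic energy above the separated molecules at M06-2X/def2-TZVP//B3LYP-D3(BJ)/def2-SVP in the gas phase. The third functional puts the saddle point at a 19.9 kcal/mol barrier in electronic energy above the separated molecules at ωB97M-V/def2-TZVP//B3LYP-D3(BJ)/def2-SVP in the gas phase. The blind forecast of 12.0 kcal/mol for the barrier in electronic energy above the separated molecules at ωB97M-V/def2-TZVP//B3LYP-D3(BJ)/def2-SVP in the gas phase lies 7.9 kcal/mol under the calculated value.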